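`CO[C:9]([CH:4]=[CH2:1])=[CH2:8].c1ccc([CH:3]=[S:5])cc1`

A methoxy group sits on C9 and a phenyl group on C3 in this step: `CO[C:9]([CH:4]=[CH2:1])=[CH2:8].c1ccc([CH:3]=[S:5])cc1>>CO[C:9]1=[CH:4][CH2:1][S:5][C@@H:3](c2ccccc2)[CH2:8]1`. As drawn, from left to right, this step is a hetero-Diels-Alder reaction of a diene with a thiocarbonyl compound.

Which molecules stand on the two sides? On the left are two. The diene `[CH2:1]=[CH:4][C:9](=[CH2:8])OC` has two double bonds, C8-C9 and C4-C1, joined through C9-C4. The thiocarbonyl compound `[S:5]=[CH:3]c1ccccc1` has its carbon-sulfur double bond, C3-S5, on the phenyl ring. On the right stands one molecule, `COC1=CCS[C@@H](c2ccccc2)C1`, with a six-membered ring of five carbons and one sulfur atom.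

Which bonds are new on the product side? Two bonds form. C8-C3 joins one methylene end of the diene to the thiocarbonyl carbon, and C1-S5 joins the other methylene end to the sulfur atom.

Which bonds are gone as drawn? Three double bonds of the left side are gone: C8-C9 drops to a single bond, C4-C1 drops to a single bond, and C3-S5 drops to a single bond. C9-C4 rises to a double bond, the one double bond of the ring, with the methoxy group at its C9 end.

What else does the drawing show at the reacting atoms? The two ends of the diene differ: C8 stands right next to the methoxy-bearing carbon, and C4 separates C1 from it. On the right, C3 is a stereocentre, drawn with one configuration.

Each reaction energy is the difference between the separate, relaxed molecules of the two sides: what the product side has, less what the reactant side has; the level is B3LYP-D3(BJ)/def2-SVP in the gas phase, for geometries and harmonic frequencies too; throughout this class two molecules become one. In electronic energy the reaction energy is -35.8 kcal/mol, with zero-point energy -31.9 kcal/mol: this step's correction comes to +3.9 kcal/mol. Zero-point energy is what vibrations hold even at absolute zero, and the correction is its change from the reactant side to the product side; where two molecules join, part of their translation and rotation turns into new vibrations, which add to the product side's zero-point energy. For the 30,156 computed steps of whatever class in which two molecules become one, the largest with 28 non-hydrogen atoms, the median correction is +4.5 kcal/mol, four in five from +3.4 kcal/mol to +5.6 kcal/mol; so the rule by the count of molecules reads, for a step of no known class: its electronic reaction energy plus 4.5 kcal/mol, with 1.1 kcal/mol as the margin. That count is mostly of cycloadditions, though, and a whole class of any kind can lie outside its margin. Counting this class alone, 160 steps give a median correction of +3.9 kcal/mol, four in five between +3.1 kcal/mol and +4.7 kcal/mol; this step lies inside that range. With the class known, add 3.9 kcal/mol to a further step's electronic reaction energy to get the one with zero-point energy, with a margin of 0.8 kcal/mol, and at least four in five of the counted corrections lie that near the median; the two margins come from how far the corrections scatter; the error of the level itself is in neither. Worked on this step, the rule by the count of molecules gives -31.3 kcal/mol; the calculation has -31.9 kcal/mol; the two lie 0.6 kcal/mol apart, inside the count's margin of 1.1 kcal/mol. With the class's median, -35.8 kcal/mol plus 3.9 kcal/mol, the estimate for this step, -31.9 kcal/mol, meets the computed value to the tenth; of the two the class's rule lands nearer.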